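Start with what stands on the reacting atoms in `C/[N+:1]([O-:2])=[CH:3]/c1cccc(Cl)c1.C1CC1[C:5]#[CH:9]>>C[N:1]1[O:2][CH:9]=[C:5](C2CC2)[C@@H:3]1c1cccc(Cl)c1`. On the left, N1 carries a methyl group and the formal positive charge, and O2 carries the formal negative charge. C3, doubly bonded to N1, bears one hydrogen and a phenyl ring with chlorine at its meta position. In the alkyne, C5 bears the cyclopropyl group and C9 is the terminal carbon with its hydrogen.

Which bonds does the drawing demand? C3 has to meet C5 and O2 has to meet C9, so two bonds form: C3-C5 and O2-C9. C3-N1 drops to a single bond, and C5-C9 drops from a triple to a double bond. The atoms N1, O2, C9, C5 and C3 make up the five-membered ring of the product. As drawn, from left to right, this step is a 1,3-dipolar cycloaddition of a nitrone to an alkyne.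

Where do the structures come from? The saddle point and the minima on both sides were optimised at B3LYP-D3(BJ)/def2-SVP in the gas phase, and every other level named below is a single point on those structures. Unless something else is named, an energy here is an electronic energy at B3LYP-D3(BJ)/def2-SVP in the gas phase and a barrier is counted from the separated molecules. What does going to another level do to the barrier?

Take the levels in the order of their names, pair by pair. From B3LYP-D3(BJ)/def2-SVP to B3LYP/6-31G(d)//B3LYP-D3(BJ)/def2-SVP the barrier, counted from the separated molecules, rises by 10.2 kcal/mol; both barriers are in electronic energy in the gas phase. For the partner of that level, from B3LYP-D3(BJ)/def2-SVP to B3LYP/def2-SVP//B3LYP-D3(BJ)/def2-SVP the barrier, counted from the separated molecules, rises by 10.9 kcal/mol; both barriers are in electronic energy in the gas phase. Then comes the next pair. From B3LYP-D3(BJ)/def2-SVP to M06-2X/6-311+G(d,p)//B3LYP-D3(BJ)/def2-SVP the barrier, counted from the separated molecules, rises by 4.2 kcal/mol; both barriers are in electronic energy in the gas phase. For the partner of that one, from B3LYP-D3(BJ)/def2-SVP to M06-2X/def2-TZVP//B3LYP-D3(BJ)/def2-SVP the barrier, counted from the separated molecules, rises by 6.4 kcal/mol; both barriers are in electronic energy in the gas phase. One level remains, and from B3LYP-D3(BJ)/def2-SVP to ωB97X-D/6-311+G(d,p)//B3LYP-D3(BJ)/def2-SVP the barrier, counted from the separated molecules, rises by 5.3 kcal/mol; both barriers are in electronic energy in the gas phase.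

What, then, are the barriers themselves? Taken in the same order, keeping the structures of the saddle point and of the minima on both sides as B3LYP-D3(BJ)/def2-SVP gave them, the barrier in electronic energy above the separated molecules in the gas phase is 11.6 kcal/mol at B3LYP-D3(BJ)/def2-SVP, 21.8 kcal/mol at B3LYP/6-31G(d), 22.5 kcal/mol at B3LYP/def2-SVP, 15.8 kcal/mol at M06-2X/6-311+G(d,p), 18.0 kcal/mol at M06-2X/def2-TZVP and 16.9 kcal/mol at ωB97X-D/6-311+G(d,p).

One question remains: what separates the two sides of the reaction at each level? The count opens with a reaction energy that comes to -43.8 kcal/mol between the separate, relaxed molecules of the two sides, in electronic energy at B3LYP-D3(BJ)/def2-SVP in the gas phase. Next comes a reaction energy that comes to -36.1 kcal/mol between the separate, relaxed molecules of the two sides, in electronic energy at B3LYP/6-31G(d)//B3LYP-D3(BJ)/def2-SVP in the gas phase. Its partner has a reaction energy that comes to -34.7 kcal/mol between the separate, relaxed molecules of the two sides, in electronic energy at B3LYP/def2-SVP//B3LYP-D3(BJ)/def2-SVP in the gas phase. The following pair opens with a reaction energy that comes to -44.2 kcal/mol between the separate, relaxed molecules of the two sides, in electronic energy at M06-2X/6-311+G(d,p)//B3LYP-D3(BJ)/def2-SVP in the gas phase. Its second member has a reaction energy that comes to -42.4 kcal/mol between the separate, relaxed molecules of the two sides, in electronic energy at M06-2X/def2-TZVP//B3LYP-D3(BJ)/def2-SVP in the gas phase. The last entry is a reaction energy that comes to -44.7 kcal/mol between the separate, relaxed molecules of the two sides, in electronic energy at ωB97X-D/6-311+G(d,p)//B3LYP-D3(BJ)/def2-SVP in the gas phase.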